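The ring of atoms in which the bonds change, four atoms at the saddle point, belongs to the step `O1[C@@H]2[C@H]1[CH2:4][C@@H:3]2[OH:7]>>O1[C@@H]([CH:3]=[O:7])[C@H]1[CH3:4]`.

In this step a carbon-hydrogen bond forms, a carbon-carbon bond breaks, a hydrogen-oxygen bond breaks and a carbon-oxygen single bond becomes a double bond; the steps of its class, steps that start from one molecule, taken from two public data sets and computed anew, all share this pattern of bonds between the same elements. The sorting looks at the changing bonds and at which of them share an atom, at nothing beyond in the molecule; the members hold up to 10 non-hydrogen atoms.

The reactant, `[OH:7][C@H:3]1[CH2:4][C@H]2O[C@@H]12`, is a bicyclic alcohol in which a four-membered carbon ring shares one carbon-carbon edge with a three-membered epoxide ring. The remaining two atoms of the four-membered ring are the methylene carbon C4 and its neighbour C3. C4 bears two hydrogens and is bonded to one of the epoxide carbons. C3 bears one hydrogen and the hydroxyl oxygen O7, and it is bonded to the other epoxide carbon. O7 carries H7, the hydroxyl hydrogen. The four atoms of the ring named at the start are C3, C4, H7 and O7. Neither carbon among them belongs to the epoxide ring.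

O7-H7 breaks, and H7 ends on C4, where C4-H7 forms. C3-C4 breaks, which opens the four-membered ring. O7-C3 rises to a double bond. The product, `[CH3:4][C@H]1O[C@H]1[CH:3]=[O:7]`, is an epoxide with a substituent on each of its two ring carbons: C4 is now a methyl group, with the former H7 as its third hydrogen, and C3 and O7 make up an aldehyde group. Reactant and product are neutral isomers.

Both barriers count from the minimum at the reactant end of the path, at B3LYP-D3(BJ)/def2-SVP, with geometries and harmonic frequencies of that level, as an ideal gas at 298.15 K and 1 atm; in this class one molecule passes through the saddle point. A free energy of activation holds more than the electronic barrier: the changes in zero-point energy and thermal enthalpy, and the entropy change times minus the temperature. A correction of -5.3 kcal/mol leads from this step's barrier of 77.2 kcal/mol in electronic energy to 71.9 kcal/mol in free energy. -0.2 kcal/mol is the entropy term by itself: translation and nearly all rotation of the single molecule carry through to the saddle point unchanged. In the 191 steps counted for this class the median correction is -5.2 kcal/mol, four in five from -6.4 kcal/mol to -3.9 kcal/mol; this step's correction lies inside that range. The rule to carry over: electronic barrier less 5.2 kcal/mol gives the barrier in free energy, within 1.3 kcal/mol for at least four in five counted steps. 77.2 kcal/mol less 5.2 kcal/mol leaves 72.0 kcal/mol; computed: 71.9 kcal/mol; the gap, 0.1 kcal/mol, lies inside the margin.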